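I look at the drawing before anything else: `C[N+:5](=[CH2:4])[C-:2](C(F)(F)F)[C:1](CC#N)=[O:6]>>C[N:5]1[CH2:4][O:6][C:1](CC#N)=[C:2]1C(F)(F)F`. C4 is a methylene end on N5, and N5 also carries a methyl group and is joined to C2. C2 bears the trifluoromethyl group and is joined to C1, the carbonyl carbon. C1 holds O6 and a methylene group that ends in a cyano group. The formal charges are plus on N5 and minus on C2. Both sides of the arrow have the same atoms, so this is one molecule closing on itself.

The step drawn here, read from left to right, is a ring closure of an acyl azomethine ylide to a 4-oxazoline.

The product has a five-membered ring. The one bond that has to form is C4-O6. As drawn, C2-C1 rises to a double bond, N5-C4 drops to a single bond and C1-O6 drops to a single bond. Nothing has to break outright. By bond order is meant the Wiberg bond order in the IAO basis, by charge the IAO charge, at B3LYP-D3(BJ)/def2-SVP.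

That leaves some plain questions. How close are O6 and C4 at the transition state? How far has the new bond come by then, and where do the neighbouring bonds stand? What happens to the charge on each of the two atoms that close the ring? And what does the step cost?

The optimised transition state has C4-O6 measuring 2.01 Å at the transition state, against C4-O6 measuring 1.45 Å at the product end of the path. At the saddle point the calculation shows C4-O6 with a bond order of 0.38 at the transition state, and C4-O6 has covered 34% of the way to its product bond order. The neighbouring bonds in the ring stand at C2-C1 with a bond order of 1.43, N5-C4 with a bond order of 1.44 and C1-O6 with a bond order of 1.43. Where does that place the structure between the two ends? The transition state is early, and the path has a single stage.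

Now the two ring-closing atoms. C4 starts with a charge of -0.16 e on C4 at the reactant end of the path and reaches a charge of -0.01 e on C4 at the transition state. O6 starts with a charge of -0.48 e on O6 at the reactant end of the path and reaches a charge of -0.44 e on O6 at the transition state.

Then comes the question of cost. What follows is electronic energy at B3LYP-D3(BJ)/def2-TZVP on geometries from B3LYP-D3(BJ)/def2-SVP in the gas phase, with each barrier counted from the reactant at its lowest located minimum, wherever nothing else is named. The climb to the transition state comes out as a barrier of 4.7 kcal/mol at B3LYP-D3(BJ)/def2-TZVP//B3LYP-D3(BJ)/def2-SVP in the gas phase, in electronic energy, above the reactant at its lowest located minimum. The step ends with a reaction energy of -7.7 kcal/mol at B3LYP-D3(BJ)/def2-TZVP//B3LYP-D3(BJ)/def2-SVP in the gas phase, in electronic energy, between the reactant and the product, each at its lowest located minimum.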